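Read from left to right, `CC(C)C[C:4]#[N+:3][N-:5][C:1](C)=[O:7]>>CC(C)C[c:4]1[o:7][c:1](C)[n:5][n:3]1` has an isobutyl group on C4 and a methyl group on C1. The atom next to C4 in that group is a methylene carbon, and the methylene carbon is joined to a carbon bearing two methyl groups. The methyl group is the one carbon substituent on C1, whose other neighbours are O7 and N5. Both alkyl groups stand on the same two carbons on the right-hand side.

What is the molecule on the left? It is an open chain that runs C4, N3, N5, C1, O7. C4 is triply bonded to N3. N3 bears a formal positive charge and N5 a formal negative charge. C1, O7 and the methyl group make up an acetyl group on N5.

As drawn, from left to right, this step is a ring closure of an N-acyl nitrile imine to a 1,3,4-oxadiazole.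

What is the molecule on the right? The product is a neutral five-membered ring of two carbons, two nitrogens and one oxygen. Going round it, the atoms run C4, O7, C1, N5, N3 and back to C4. The isobutyl group stays outside the ring on C4, and the methyl group stays outside the ring on C1.

Which bonds change? One new bond appears: C4-O7 forms. It joins the two ends of the chain, so a ring closes. No bond breaks as drawn. The other three changes fall on bonds already present. C1-O7 drops to a single bond. N5-C1 rises to a double bond. C4-N3 is a triple bond on the left and a double bond on the right. The link between the two nitrogens is drawn single on both sides.

What happens to the neighbours of each reacting atom? C4 has two neighbours on the left, the methylene carbon and N3, and three on the right, with O7 added. O7 has one neighbour on the left, C1, and two on the right, with C4 added. C1, N3 and N5 keep the neighbours they have. No hydrogen changes its place and no atom leaves, so the two structures are isomers.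

How far a bond has come means the share that it has made of its change in Wiberg bond order between the path's two ends; energies are electronic, at B3LYP-D3(BJ)/def2-SVP, in the gas phase, counted from the minimum at the reactant end of the path. 7.3 kcal/mol is the barrier, -30.2 kcal/mol the reaction energy. The saddle point has C4-O7 at 2.33 Å (bond order 0.21). At the saddle point the forming bond has come 15% of its way; its class, 97 steps computed alike, has a median of 16%, with eight of ten from 15% to 17%: this step lies at the lower edge of that span, within a point of its end. Cut in two at their median reaction energy, -31.8 kcal/mol, these steps stand so: the more downhill half has its saddle points at a median of 16%, the other half at 16%: within a point of each other: in this class the two halves do not part; this step is of the less downhill half. Three classes computed alike, in the order of their median reaction energies, each with that median and with the median of how far the bonds have come at its saddle points: 180 steps of the kind a hydride shift from boron to carbon in the Lewis adduct of a borane and a carbonyl compound: -37.6 kcal/mol, 11%; this step's own class, 97 steps: -31.8 kcal/mol, 16%; 65 steps of the kind a sulfoxide syn elimination: +1.2 kcal/mol, 50%. On a next step of this step's class allow for one point to either side of the class's median: eight of ten or more of its steps lie within that. With the geometries unchanged, a better level, ωB97M-V/def2-TZVP, gives this step a reaction energy of -38.8 kcal/mol. At ωB97M-V/def2-TZVP the median reaction energy for this step's class would be about -41 kcal/mol in place of -31.8 kcal/mol. At ωB97M-V/def2-TZVP the median reaction energy for the sulfoxide syn elimination would be about +10 kcal/mol in place of +1.2 kcal/mol.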